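Start with what sits on the reacting atoms in `C[C:5]1=[C:7](c2ccncc2)[CH2:6][S:4](=O)(=O)[CH2:2]1>>C[C:5]([C:7](c1ccncc1)=[CH2:6])=[CH2:2].O=[S:4]=O`: a methyl group on C5, a pyridine ring on C7, two oxo groups on S4, and two hydrogens each on the methylene carbons C2 and C6. As drawn, from left to right, this step is a cheletropic loss of sulfur dioxide from a 3-sulfolene to a diene.

The reactant is one molecule, a five-membered ring of one sulfur and four carbons, running S4, C2, C5, C7, C6 and back to S4. C7-C5 is the one carbon-carbon double bond of that ring, and neither of its two carbons bears a hydrogen. S4 is a sulfone sulfur: its four neighbours are the two oxo oxygens and the ring carbons C2 and C6. C2 stands next to C5 and C6 next to C7, so the two methylene carbons differ in what their neighbour carries: the methyl group on the C2 side, the pyridine ring on the C6 side. The pyridine ring is bonded to C7 through the carbon opposite its nitrogen, and that nitrogen is part of no bond that changes.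

Two bonds break, C6-S4 and C2-S4, and no bond forms between atoms that were unbonded. Three carbon-carbon bonds change order. C6-C7 rises to a double bond. C5-C2 rises to a double bond. C7-C5 drops to a single bond.

The right side has two molecules. The ring is gone: C2 and C6 are now terminal methylene carbons of an open diene, and S4 with its two oxygens is a separate molecule of sulfur dioxide.

B3LYP-D3(BJ)/def2-SVP, gas phase, for energies, geometries and harmonic frequencies alike; in this class one molecule passes through the saddle point, and both barriers count from the reactant at its lowest located minimum. Vibrations keep half a quantum each even at absolute zero: the zero-point energy; its change on the way to the saddle point goes into the barrier. A correction of -2.2 kcal/mol leads from 20.5 kcal/mol in electronic energy to 18.3 kcal/mol with zero-point energy. 488 reactions of the class are counted: their median correction is -2.0 kcal/mol, and four of five run from -2.2 kcal/mol to -1.7 kcal/mol. Taking 2.0 kcal/mol off the electronic barrier of each of these reactions gave the one with zero-point energy to within 0.3 kcal/mol in at least four cases in five: the margin to keep. Here: 18.5 kcal/mol with the median correction, 18.3 kcal/mol by the calculation: 0.2 kcal/mol apart, inside the margin. This step's electronic barrier is better taken from ωB97M-V/def2-TZVP, which on the same geometries gives 35.0 kcal/mol.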